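How high is the barrier when these two ring systems swing past each other? Here is the molecule I am working through: `[cH:2]1cnc2c(-c3ccc(cc3C)O)[n+]([O-])c[cH:10][c:7]2[c:4]1-[c:5]1[c:8]([F:6])cc(c[cH:3]1)F`. A neural network potential named OrbMol v2 supplied both geometries and energies. C4 sits on a pair of fused six-membered rings, each holding one nitrogen, and the nitrogen of the far ring carries an oxygen. C5 belongs to a benzene ring with two fluorines, one of them F6 on C8 and the other on an unlabelled carbon facing away from the fused pair. The moving part is the single bond C5-C4. The step is a turn around the bond that joins two aromatic rings, by way of the flat form. At the other end of the fused pair hangs a third ring, a benzene ring with a methyl beside its link and a hydroxyl opposite that link. It sits well away from the moving part, and I set it aside for now. Around C5-C4, C8 bears a fluorine, C3 bears a hydrogen, C7 belongs to a fused ring and C2 bears a hydrogen. For labels, H2 sits on C2, H3 sits on C3, and H10 sits on the ring carbon bonded to C7.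

Questions before any numbers. How far apart do the ring planes begin? Which atoms meet when the rings pass? How tight does each edge get? Does the bond C5-C4 itself respond? Does either end of the motion lie lower?

Start with the overall shape. In the form it leaves the angle between the two ring planes is about 60°, at the saddle point 9°, in the form it reaches about 60°. At the transition state C8 faces C2 and C3 faces C7. The torsion angle C8-C5-C4-C7 is 168° in the transition state. Then the two edges, taken one at a time. On the edge where C8 faces C2, the closest contact at the transition state is F6···H2 at 1.95 Å. Where C3 passes C7, the nearest approach is H3···H10 at 1.62 Å. Then the bond and the angle beside it. C5-C4 goes from 1.48 Å in the form it leaves to 1.51 Å in the transition structure and to 1.48 Å in the form it reaches. The angle C5-C4-C2 goes from 121° in the form it leaves to 119° at the transition state and to 121° in the form it reaches. The potential imitates ωB97M-V with def2-TZVPD. On to the energies, the reason for these notes. Gas-phase electronic energy is meant, measured from the first minimum. This passage costs a 15.0 kcal/mol barrier. The path started from a single initial conformer. End minus start is 0.1 kcal/mol, too little to call one the lower. A second flat form, C8 beside C7, was left out.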